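`C([N:5](CCC[CH2:7][Br:1])Cc1nccnc1)C[C@@]1(c2ncccc2)CCOC2(CCCC2)C1`

We put the drawing on the board and begin where the forecaster began, with the lone pair on N5: `C([N:5](CCC[CH2:7][Br:1])Cc1nccnc1)C[C@@]1(c2ncccc2)CCOC2(CCCC2)C1>>[Br-:1].c1(ccccn1)[C@@]1(CCOC2(C1)CCCC2)CC[N+:5]1(Cc2nccnc2)CCC[CH2:7]1`. The forecaster reasoned that this lone pair should attack C7 from the back side and expel bromide. Read left to right, the step is a cyclisation in which an amine displaces bromide from its own chain. Reading the drawing, we see that C7-N5 forms and Br1-C7 breaks. The product carries a five-membered ring around a positively charged nitrogen, next to a bromide ion.

The forecaster reasoned that a neutral molecule splitting into a cation and an anion would build up charge, and that this charge would be the main source of the barrier. It thought the charge would also push the transition state late, since the carbon-bromine bond would have to stretch a long way before the charges were compensated. The forecaster judged that the tether would help. The short chain should keep N5, C7 and Br1 from lining up, and that bend should cost some energy. The pyrazinylmethyl group was thought to lower the nucleophilicity of N5 somewhat. The departing bromide should lean toward the polarized hydrogens around the nitrogen, and the forecaster expected that contact to stabilize the ion pair. The large molecule should also spread the positive charge well. The forecaster weighed these effects into one figure for the barrier and one length for each changing bond. It reasoned that Br1-C7 would stretch strongly at the saddle point and that C7-N5 would stay longer than its final length but be largely formed.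

Now we uncover the board. Structures and energies stem from a neural network potential, OrbMol v2. Numbers mean gas-phase electronic energy, measured from the reactant-side minimum, if nothing else is said. How high is the climb? The calculation arrives at a barrier that comes to 27.9 kcal/mol. The blind guess of 23.0 kcal/mol for the barrier proved 4.9 kcal/mol too low. Next to that we write a reaction energy of 3.8 kcal/mol between the minima at either end, with the products together as an ion pair. The path started from one starting conformer.

How far have the two bonds changed at the transition state? Bond orders are of Wiberg's kind, taken from GFN2-xTB. On the board go C7-N5 with a bond order of 0.35 at the transition state and Br1-C7 with a bond order of 0.51.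

Now the lengths of Br1-C7. The reactant has Br1-C7 of length 1.95 Å at the start of the path, and the saddle point has a Br1-C7 separation of 2.56 Å in the transition structure. The forecast of 2.60 Å for Br1-C7 was 0.04 Å too long. We turn to C7-N5. The product has C7-N5 of length 1.53 Å at the product end of the path, and the optimised saddle point has C7-N5 measuring 2.01 Å at the saddle point. The forecast of 2.05 Å for C7-N5 lay 0.04 Å too long. The potential approximates ωB97M-V/def2-TZVPD. The uphill reaction energy belongs to the gas phase. A polar solvent stabilises the ammonium and bromide ions, and there such a ring closure runs downhill.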